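Reading `CC(=O)[N-:8][N+:4](C)=[CH2:9].CO[CH:3]=[CH2:5]>>CO[C@@H:3]1[N:8](C(C)=O)[N:4](C)[CH2:9][CH2:5]1`, the bonds to make are C9-C5 and N8-C3, while C9-N4 drops to a single bond and C5-C3 drops to a single bond. The step drawn here, read from left to right, is a 1,3-dipolar cycloaddition of an azomethine imine to an alkene. The azomethine imine is `[CH2:9]=[N+:4](C)[N-:8]C(C)=O`, with its reacting atoms C9, N4 and N8 in a row. C9 is a methylene end, with two hydrogens and a double bond to N4. N4 carries the formal positive charge and a methyl group. N8, bonded to N4, carries the formal negative charge and an acetyl group, attached through the carbonyl carbon. The alkene is `[CH2:5]=[CH:3]OC`, with C3 and C5 as the two carbons of its double bond. C3 bears a methoxy group, attached through oxygen, and one hydrogen. C5 is a bare methylene end with two hydrogens. The pairing as drawn joins the methylene end C5 to the methylene end C9, and joins the methoxy-bearing carbon C3 to the acetyl-bearing nitrogen N8. Nothing leaves: every atom of the two molecules ends up in the one product, `CO[C@H:3]1[CH2:5][CH2:9][N:4](C)[N:8]1C(C)=O`. What is new in it is a five-membered ring of C3, N8, N4, C9 and C5. C3 now bears the methoxy group, one hydrogen and N8, and it is a stereocentre as drawn. N8 and N4 are neutral, with the acetyl group on N8 and the methyl group on N4. C5 and C9 are now methylene groups of the ring. The saddle point of this step has the exo shape. Gas phase, electronic energies, barriers from the separated molecules; the geometries come from B3LYP-D3(BJ)/def2-SVP. -0.3 kcal/mol: by so much this step's barrier moves from M06-2X/def2-TZVP, 12.0 kcal/mol, to ωB97M-V/def2-TZVP, 11.7 kcal/mol. For that change the class's median is -0.2 kcal/mol over 95 steps computed alike; eight of ten lie between -0.7 kcal/mol and +0.1 kcal/mol; this step lies inside that span. Between M06-2X/def2-TZVP and ωB97M-V/def2-TZVP the class's median move is small, -0.2 kcal/mol: on a next step of this class computed alike it is the allowance that counts: 0.5 kcal/mol around the barrier at M06-2X/def2-TZVP with the median added, as in eight of ten or more of these steps. This step's own sum, 11.8 kcal/mol, misses its barrier at ωB97M-V/def2-TZVP by 0.1 kcal/mol: within the allowance.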